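Two bonds are at stake in `C1COC(/[CH:5]=[CH:1]\[CH2:2][N:9]=[N+:4]=[N-:8])O1>>C1COC([C@@H:5]([N:8]=[N+:4]=[N-:9])[CH:1]=[CH2:2])O1`: N8-C5 forms and N9-C2 breaks. As drawn, from left to right, this step is a [3,3]-sigmatropic shift of an allylic azide (Winstein rearrangement). The reactant is an azide whose chain of three nitrogen atoms is bound through N9 to the methylene carbon C2; N4 is the central nitrogen, with the positive formal charge, and N8 is the terminal nitrogen, with the negative one. C2 is joined to C1, and C1 is joined to C5 by a double bond, drawn cis, with C2 and the ring on one side. C5 carries one hydrogen and the acetal carbon of a five-membered ring that holds two oxygen atoms and three carbons. In the product, the azide chain is bound through N8 to C5, and N9 is the terminal nitrogen with the negative formal charge. C5 has four different partners here: hydrogen, N8, C1 and the acetal carbon, and it is drawn as a stereocentre of defined configuration. C1-C5 drops to a single bond and C2-C1 rises to a double bond, which makes C2 the methylene end of a vinyl group on C5. The two levels differ in how the energy is computed, not in the structures: the geometries are those of B3LYP-D3(BJ)/def2-SVP; by reaction energy is meant the difference between the reactant and the product, each at its lowest located minimum; the comparison is of electronic energies in the gas phase. The reaction energy of this step is -0.4 kcal/mol at B3LYP-D3(BJ)/def2-SVP, -1.5 kcal/mol at ωB97M-V/def2-TZVP; the shift is -1.1 kcal/mol. Within the class, over 108 counted steps, the median shift is -1.6 kcal/mol, with eight of ten between -2.5 kcal/mol and -0.5 kcal/mol; among those counted, this step lies inside that span. On a further step of the class, the estimate of the reaction energy at ωB97M-V/def2-TZVP is the value at B3LYP-D3(BJ)/def2-SVP less 1.6 kcal/mol, allowing 1.1 kcal/mol, as far as that span reaches from the median; that margin is on the change of level alone. On this step: -0.4 kcal/mol less 1.6 kcal/mol gives -2.0 kcal/mol; the calculation at ωB97M-V/def2-TZVP has -1.5 kcal/mol, a gap of 0.5 kcal/mol, inside the margin.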